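`C=C[C@H](c1ccccc1)[C@@H]1C[C@@H](O)[C@@H](OC)C[C:4]1=[O:5].[FeH2:1]<-1<-2(<-[C-]#[O+])<-[P](C)(CC[NH:7]2CC[P:6]1(C)C)C`

On both sides of this step we keep the same six-membered carbon ring, with its hydroxyl, its methoxy group and its side chain carrying phenyl and vinyl, and we keep H1a on Fe1. Let us put the step on the board: `C=C[C@H](c1ccccc1)[C@@H]1C[C@@H](O)[C@@H](OC)C[C:4]1=[O:5].[FeH2:1]<-1<-2(<-[C-]#[O+])<-[P](C)(CC[NH:7]2CC[P:6]1(C)C)C>>C=C[C@H](c1ccccc1)[C@@H]1C[C@@H](O)[C@@H](OC)C[C@@H:4]1[O-:5].[FeH+:1]<-1<-2(<-[P:6](CC[NH:7]1CC[P]2(C)C)(C)C)<-[C-]#[O+]`. The step is the shift of a hydride from a pincer complex of iron to a carbonyl group, as far as the ion pair. An arrow in the drawing is a bond whose two electrons come from the ligand. The origin of both energies and geometries is OrbMol v2, which is a neural network potential. At the start Fe1 carries carbon monoxide and an amine pincer with two dimethylphosphino arms. We also find H1a and H1b on that iron as its hydrides, N7 bearing H7, and carbon chains linking N7 to each phosphorus, one of them P6. In the ring, O5 sits on C4 as a ketone, and the ring carbon beside C4 carries the branched side chain. At the start the two molecules make up one complex. As the drawing has it, C4-H1b forms, and Fe1-H1b breaks. In the drawn end, O5 carries the negative charge and Fe1 the positive one. The complex was taken as a singlet throughout.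

The forecaster had the drawing, the kind of step, the method and a note on the starting form, and no number. The forecaster read the metal as a neutral, electron-rich centre whose hydride H1b sat opposite a strong donor and was very hydridic for it, with the methyl-bearing phosphine arms adding donation and little crowding, and carbon monoxide withdrawing only a little. It took the transfer as easy, running outside the metal's coordination sphere. It expected N7-H7 to hold O5 by a hydrogen bond that strengthened as charge built on O5, lowering the barrier and keeping the product together as a tight ion pair. It weighed the branched carbon beside C4, which made approach to one face cost some strain, and a carbonyl without strong electron-withdrawing groups, which it judged only fairly electrophilic. The forecaster reasoned that charge separation in the gas phase was costly, yet that electrostatic attraction, the hydrogen bond and perhaps the ring hydroxyl held the contact pair together, while the vacant site on the cation stayed unfilled and left the step mildly uphill. From that mildly uphill balance it judged that the saddle point lay rather late, near the ion pair.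

Now we turn to what the calculation found. OrbMol v2 was fitted to ωB97M-V/def2-TZVPD; a small network trained at this level on like steps corrected its electronic energies. The electronic energies contain no zero-point energy, while a hydrogen moves in this step. Energies are gas-phase electronic energy, counted from the starting minimum. The step takes a climb of 6.5 kcal/mol to the saddle point. The start is one located arrangement of the partners, in one conformer, which need not be the lowest. The guess for the barrier, 10.0 kcal/mol, was 3.5 kcal/mol too high. The end lies 2.0 kcal/mol above the start, and that leaves 4.5 kcal/mol for the reverse step. On the end minus the start the forecaster gave 4.0 kcal/mol, which is 2.0 kcal/mol too high.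

How far along is the hydride? C4-H1b is 1.63 Å at the transition state, and Fe1-H1b is 1.63 Å in the transition structure. The forecast of 1.58 Å for C4-H1b at the saddle proved 0.05 Å too short. On Fe1-H1b at the saddle the forecaster gave 1.75 Å, which is 0.12 Å too long. What is N7-H7 doing meanwhile? O5···H7 stands at 1.90 Å in the transition state, and at the saddle point N7-H7 reads 1.03 Å. We jot the rest of the frame beside these entries. O5-C4 reads 1.25 Å at the saddle point. At the transition state Fe1-H1a comes to 1.55 Å, and Fe1-P6 is 2.19 Å in the transition structure. At the transition state Fe1-N7 measures 2.07 Å.

What do we write down for the partners once the hydride has moved? Though it is not drawn, at the end H1b is still held by Fe1 as well. H7 stays on N7, and at the end it holds O5 in an ion pair, and its own move was not followed. Some notes stay in the margin of our board. Bond lengths at the start and the end are left out, as too few were checked. Only this one step of the cycle was calculated.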